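`CN(C)C(=O)[C:11]1=[CH:7][C@@H:10]2[C:2](C)=[CH:9][C@H:5]1[C:6](=O)[O:4]2`

The bonds at stake are C5-C6 and C10-O4, in the reaction as drawn: `CN(C)C(=O)[C:11]1=[CH:7][C@@H:10]2[C:2](C)=[CH:9][C@H:5]1[C:6](=O)[O:4]2>>CN(C)C(=O)[c:11]1[cH:5][cH:9][c:2](C)[cH:10][cH:7]1.O=[C:6]=[O:4]`. As drawn, from left to right, this step is a retro-Diels-Alder loss of carbon dioxide from the bicyclic adduct of a 2-pyrone and an alkyne. The reactant `C[C:2]1=[CH:9][C@H:5]2[C:6](=O)[O:4][C@@H:10]1[CH:7]=[C:11]2C(=O)N(C)C` is a bridged bicycle with C5 and C10 as its bridgeheads, each carrying one hydrogen. Three bridges of two atoms join these bridgeheads. One is C11 and C7, linked by a double bond; another is C2 and C9, also linked by a double bond; the third is the lactone bridge of C6 and O4, where C6 is attached to C5, O4 is attached to C10, and C6 carries a carbonyl oxygen as well. C11, the neighbour of C5, bears the dimethylamide group, and C7 bears one hydrogen. C2, the neighbour of C10, bears a methyl group, and C9 bears one hydrogen. The product side holds two molecules. One is `C[c:2]1[cH:9][cH:5][c:11](C(=O)N(C)C)[cH:7][cH:10]1`, a benzene ring with the dimethylamide group on C11 and the methyl group on C2, para to each other. The other is `O=[C:6]=[O:4]`, carbon dioxide, built from C6, O4 and the carbonyl oxygen. C5-C6 breaks, and C10-O4 breaks. No two atoms are joined on the product side that stand apart in the reactant. O4-C6 rises to a double bond. C5-C9, C5-C11, C2-C10 and C10-C7, drawn single in the reactant, gain double-bond character as bonds of the benzene ring, and C9-C2 and C11-C7 are bonds of that ring as well. Each reaction energy is taken between the separate, relaxed molecules of the two sides; one set of geometries, optimised at B3LYP-D3(BJ)/def2-SVP, serves both levels; the comparison is of electronic energies in the gas phase. For this step the calculation gives a reaction energy of -45.0 kcal/mol at B3LYP-D3(BJ)/def2-SVP and of -41.8 kcal/mol at ωB97M-V/def2-TZVP, a shift of +3.2 kcal/mol. Within the class, over 367 counted steps, the shift has a median of +3.6 kcal/mol, eight of ten from +3.0 kcal/mol to +4.4 kcal/mol; this step, one of those counted, lies inside that span. Given a further step of the class, its reaction energy at B3LYP-D3(BJ)/def2-SVP plus 3.6 kcal/mol stands for the one at ωB97M-V/def2-TZVP, give or take 0.8 kcal/mol (how far that span reaches from its median); such a margin covers the move from one level to the other and says nothing of the error left at the second. For this step the rule yields -45.0 kcal/mol plus 3.6 kcal/mol, that is -41.4 kcal/mol, against -41.8 kcal/mol at ωB97M-V/def2-TZVP, a gap of 0.4 kcal/mol, inside the margin.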